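`C[C:7](=[O:5])[C@@H:3](C(F)(F)F)[SiH3:1]>>C/[C:7]([O:5][SiH3:1])=[CH:3]\C(F)(F)F`

`C[C:7](=[O:5])[C@@H:3](c1ccncc1)[SiH3:1]>>C/[C:7]([O:5][SiH3:1])=[CH:3]\c1ccncc1`

Read from left to right, both reactions drawn here are of one class: each is a 1,3-shift of a silyl group from carbon to oxygen.

Both reactions share one reacting core, and the account of it holds for the trifluoromethyl member and the 4-pyridyl member alike. Each reactant is a methyl ketone: the carbonyl carbon C7 carries a methyl group, is double-bonded to the oxygen O5 and is joined to C3. C3 carries one hydrogen, a silyl group bound through its silicon atom Si1, and one further group, which gives C3 four different substituents as drawn. In the shift, the new bond Si1-O5 forms and Si1-C3 breaks. The C3-C7 bond rises to a double bond, and C7-O5 drops to a single bond. The one group that is changed stands directly on C3, a reacting atom whose bond to silicon breaks. In the trifluoromethyl member that group is a carbon bearing three fluorine atoms; in the 4-pyridyl member it is a pyridine ring of six atoms, attached to C3 through the ring carbon opposite the nitrogen. Each product is a silyl enol ether: C7 bears the methyl group and O5, O5 bears the silyl group, and C3, doubly bonded to C7, retains its hydrogen and the changed group.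

Each structure is optimised at B3LYP-D3(BJ)/def2-SVP, and the harmonic frequencies are computed on it at the same level; a barrier means, for both members, the height above the reactant at its lowest located minimum; a gap is called only where it is larger than 1.0 kcal/mol; all barriers here come from one level, B3LYP-D3(BJ)/def2-SVP, in the gas phase; for the free energies every molecule counts as an ideal gas at 1 atm and 298.15 K.

In electronic energy the calculation gives 28.1 kcal/mol for the trifluoromethyl member and 26.4 kcal/mol for the 4-pyridyl member; the gap is 1.7 kcal/mol, and the lower barrier is the 4-pyridyl member's.

In free energy one finds a barrier of 27.7 kcal/mol for the trifluoromethyl member and of 27.1 kcal/mol for the 4-pyridyl member; at 0.6 kcal/mol apart the two are too close to call.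

Between electronic energy and free energy the two barriers move by -0.4 kcal/mol (the trifluoromethyl member) and +0.7 kcal/mol (the 4-pyridyl member); the gap between the two, counted as the 4-pyridyl member's barrier less the trifluoromethyl member's, changes from -1.7 kcal/mol to -0.6 kcal/mol, by 1.1 kcal/mol.

Across 196 counted pairs of 185 reactions in this class, a barrier's move has a median size of 0.4 kcal/mol, a gap's move one of 0.5 kcal/mol, and eight of ten gaps move by no more than 0.9 kcal/mol; among the 127 pairs with a called gap in electronic energy the order is the same in free energy for 105, the other way round for none and too close to call for 22; this pair is one of those counted.

Where a further pair of the class comes in, carry the gap over from electronic energy to free energy unchanged and allow 0.9 kcal/mol, which covers eight cases of ten; a barrier by itself moves by 0.4 kcal/mol in the median, no further than a gap (0.5 kcal/mol); how true the harmonic treatment is lies outside these numbers.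

This pair's gap moves by 1.1 kcal/mol, beyond the 0.9 kcal/mol that eight of ten keep; the order of the two is called in electronic energy and too close to call in free energy.

How often such an estimate holds was counted on some computed cases of the class; for further cases it may hold less often.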